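`C[C:7](C(F)(F)F)=[CH2:6].C1CC1[C:1](=[O:3])[O:5][OH:4]`

Study notes, one step. C7 carries a methyl group and a trifluoromethyl group and is double-bonded to C6, a bare methylene end. In the other partner a cyclopropyl group sits on the acid carbon C1, which has the carbonyl oxygen O3 and the peroxide oxygen O5 on it. O5 is joined to O4, and O4 carries H4.

As drawn: `C[C:7](C(F)(F)F)=[CH2:6].C1CC1[C:1](=[O:3])[O:5][OH:4]>>C[C@:7]1(C(F)(F)F)[CH2:6][O:4]1.C1CC1[C:1]([OH:3])=[O:5]`.

The step drawn here, read from left to right, is an epoxidation of an alkene by a peracid (the Prilezhaev reaction).

Reading the two sides against each other: O4 ends up bonded to both C6 and C7, and H4 ends up on O3. So three bonds form, C6-O4, C7-O4 and H4-O3, and two break, O4-O5 and O4-H4. On paper C6-C7 drops to a single bond, C1-O3 drops to a single bond, and O5-C1 rises to a double bond.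

Now the blind forecast. The forecaster reasoned that the trifluoromethyl group would pull density out of the pi bond. It thought the methyl group would only partly compensate. The barrier should then stand above that of an unactivated alkene. The forecaster argued that O4-O5 cleavage and carbon-oxygen bond formation would be the electronic core of the step. It reasoned that the hydrogen shift would follow the loosening of O4-O5, so O4-O5 should change before H4-O3. The forecaster argued that an electron-poor alkene would push the transition state later than usual. The forecaster concluded that the transition state would be central. The forecaster reasoned that the proton shift would lag visibly behind the oxygen transfer, so the path should run in two stages.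

Conventions for these notes: unless the sentence names something else, read every energy as electronic energy at B3LYP-D3(BJ)/def2-SVP in the gas phase and every barrier as measured from the complex of the two partners. Likewise, by bond order is meant the Wiberg bond order in the IAO basis, by charge the IAO charge.

The atoms to watch are C6, C7, O4, O5, H4 and O3. 2% of the way along the stretch of the path in which the bonds change, the electronic energy at B3LYP-D3(BJ)/def2-SVP in the gas phase lies 8.8 kcal/mol above the complex of the two partners; C6-O4 measures 2.43 Å (bond order 0.05), C7-O4 measures 2.42 Å (0.05), H4-O3 measures 1.69 Å (0.11), O4-H4 measures 0.99 Å (0.74), O4-O5 measures 1.46 Å (0.92).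

Where does the transition state lie? The transition state comes at 46% of the stretch of the path in which the bonds change.

How high is it? The calculation gives a 30.6 kcal/mol barrier at ωB97M-V/def2-TZVP//B3LYP-D3(BJ)/def2-SVP in the gas phase, in electronic energy, above the complex of the two partners. Next to that figure stands a 21.2 kcal/mol barrier at B3LYP-D3(BJ)/def2-SVP in the gas phase, in electronic energy, above the complex of the two partners. The blind forecast of 20.0 kcal/mol for the barrier in electronic energy above the complex of the two partners at B3LYP-D3(BJ)/def2-SVP in the gas phase proved 1.2 kcal/mol too low, which counts as a hit.

On the position of the saddle point, the blind forecast that the transition state would be central does not hold: at the transition state the several forming and breaking bonds stand, on average, at 31% of their change in bond order; under 40% counts as early and over 60% as late, so it is early; the per cent of the stretch measures something else, the place on the way.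

Which of the two bonds moves first, O4-O5 or H4-O3? The blind forecast that O4-O5 would change before H4-O3 along the path holds: along the path O4-O5 changes before H4-O3. In numbers, O4-O5 is half changed at 47% of the stretch of the path in which the bonds change, and H4-O3 is half changed at 74% of that stretch.

And H4, between O4 and O3? Along the path H4-O3 and O4-H4 change together.

The blind forecast that the path would run in two stages does not hold: the path runs in one stage.

Back to the atoms: O4-O5 and O4-H4 are the bonds to read next. 50% of the way along the stretch of the path in which the bonds change, the electronic energy at B3LYP-D3(BJ)/def2-SVP in the gas phase lies 21.0 kcal/mol above the complex of the two partners; C6-O4 measures 1.96 Å (bond order 0.42), C7-O4 measures 2.00 Å (0.36), H4-O3 measures 1.52 Å (0.21), O4-H4 measures 1.04 Å (0.66), O4-O5 measures 1.90 Å (0.44).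

The point at 50% of that stretch is not the path's end: its energy stands 73.9 kcal/mol above the minimum at the product end of the path. Computed for the whole step is a -52.9 kcal/mol reaction energy at B3LYP-D3(BJ)/def2-SVP in the gas phase, in electronic energy, between the minima at the two ends of the path.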